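Let us begin with the bonds that have to be made and broken, atom label by atom label, in this step: `C[C:8](=[O:9])[CH:4]=[C:1]=[O:10].C/[CH:2]=[N:7]/c1ccccc1>>C[C:8]1=[CH:4][C:1](=[O:10])[N:7](c2ccccc2)[C@@H:2](C)[O:9]1`. As drawn, from left to right, this step is a [4+2] cycloaddition of an alpha-oxoketene with an imine to a 2,3-dihydro-1,3-oxazin-4-one.

On the left you have two molecules. One is `C[C:8](=[O:9])[CH:4]=[C:1]=[O:10]`, the alpha-oxoketene. Its C8 carries a methyl group and is double-bonded to O9, its C4 carries one hydrogen, and its C1 is the ketene carbon, double-bonded to both C4 and O10. The other is `C/[CH:2]=[N:7]/c1ccccc1`, the imine. Its C2 carries a methyl group and a hydrogen, its N7 carries a phenyl group, and a double bond joins C2 and N7.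

What is new on the right? Two bonds form: O9-C2 and C1-N7. And what is gone? No atom leaves, and no pair of bonded atoms comes apart; the losses are in bond multiplicity. C2-N7 drops to a single bond, O9-C8 drops to a single bond, and C4-C1 drops to a single bond. C8-C4 rises to a double bond.

What do you have on the right, then? One molecule, `C[C:8]1=[CH:4][C:1](=[O:10])[N:7](c2ccccc2)[C@@H:2](C)[O:9]1`, built round a six-membered ring. Its ring runs through O9, C8, C4, C1, N7 and C2. Where does that leave the reacting atoms? N7 now has three single bonds, to C1, to C2 and to the phenyl ring. C2 carries four different neighbours, the methyl group, a hydrogen, N7 and O9, and the drawing gives it one definite configuration.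

One set of geometries, optimised at B3LYP-D3(BJ)/def2-SVP, serves both levels; the comparison is of electronic energies in the gas phase; each reaction energy is taken between the separate, relaxed molecules of the two sides. At B3LYP-D3(BJ)/def2-SVP this step's reaction energy is -38.7 kcal/mol; at B3LYP-D3(BJ)/def2-TZVP it is -29.7 kcal/mol; that is a shift of +9.0 kcal/mol. For this class (40 counted steps), the median shift is +11.1 kcal/mol and eight of ten fall between +8.6 kcal/mol and +12.3 kcal/mol; this step, one of those counted, lies inside that span. For a further step of this class, add 11.1 kcal/mol to the value at B3LYP-D3(BJ)/def2-SVP, and the result estimates that step's reaction energy at B3LYP-D3(BJ)/def2-TZVP, allowing 2.5 kcal/mol, as far as that span reaches from the median; it is the shift's spread that the margin measures: how near either level comes to the true value is another matter. On this step: -38.7 kcal/mol plus 11.1 kcal/mol gives -27.6 kcal/mol; the value computed at B3LYP-D3(BJ)/def2-TZVP is -29.7 kcal/mol, a gap of 2.1 kcal/mol, inside the margin.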